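The ring of atoms in which the bonds change can be read from the reaction as drawn: `COc1ccc([N:6]=[N+:3]=[N-:4])cc1.C1[CH:8]=[CH:9]1>>COc1ccc([N:6]2[N:3]=[N:4][C@H:9]3C[C@@H:8]23)cc1`. As drawn, from left to right, this step is a 1,3-dipolar cycloaddition of an azide to an alkene. The left side holds two separate molecules. The azide is a benzene ring with a methoxy group and, para to it, a chain of three nitrogen atoms: N6 is attached to the benzene ring, N3 carries a formal positive charge and N4, the chain's end, a formal negative charge. The alkene is cyclopropene, a three-membered carbon ring in which C8 and C9 are the doubly bonded pair and the third corner is a methylene group. The reacting atoms form a ring of five: N6, N3, N4, C9 and C8. Two bonds form, N6-C8 and N4-C9, and they link the two molecules at both ends of the nitrogen chain. N6-N3 drops to a single bond. C8-C9 drops to a single bond. The right side holds one neutral molecule, with the formal charges at N3 and N4 gone and a double bond drawn between N3 and N4. Its new five-membered ring shares the edge between C8 and C9 with the three-membered ring. The product is drawn with a defined configuration at C8 and C9.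

Throughout this class two molecules become one; the geometries, the harmonic frequencies and the energies all come from one level, B3LYP-D3(BJ)/def2-SVP in the gas phase; each reaction energy is the difference between the separate, relaxed molecules of the two sides: what the product side has, less what the reactant side has; free energies are for ideal gases at 298.15 K, each species at 1 atm. A correction of +17.6 kcal/mol leads from this step's reaction energy of -53.7 kcal/mol in electronic energy to -36.1 kcal/mol in free energy. Two molecules end as one, so free motion has turned into vibration: the entropy term alone comes to +14.1 kcal/mol; beside the entropy term stands +3.5 kcal/mol of zero-point energy and thermal enthalpy. Whatever the class, over 22,021 computed steps in which two molecules become one, the largest with 28 non-hydrogen atoms, the middle one of the corrections is +18.1 kcal/mol; four in five stay between +16.1 kcal/mol and +19.7 kcal/mol; where no class is known, add 18.1 kcal/mol to the electronic reaction energy and keep a margin of 2.0 kcal/mol. That margin comes from the classes counted, most of them cycloadditions, and does not hold for every class: many steps that join two molecules add only about 15 kcal/mol. +17.5 kcal/mol is the median correction of 636 counted steps of this one class; four in five of them lie from +16.6 kcal/mol to +18.5 kcal/mol; the step told here stands inside that range. The class's rule gives a further step's reaction energy in free energy as its electronic reaction energy plus 17.5 kcal/mol, give or take 1.0 kcal/mol (how far that range reaches from its median); the margins told here describe the correction's spread, not the reaction energy's accuracy. For this step the coarser estimate is -35.6 kcal/mol, the computed value -36.1 kcal/mol: 0.5 kcal/mol away, inside the coarser rule's margin of 2.0 kcal/mol. With the class known, -53.7 kcal/mol plus 17.5 kcal/mol comes to -36.2 kcal/mol, which leaves 0.1 kcal/mol to the computed -36.1 kcal/mol, inside the class's margin of 1.0 kcal/mol; of the two the class's rule lands nearer.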